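Notes to self, reading the drawing: `C[C@@H:3](O)[N@@H+:5](C)[O-:7]>>C[CH:3](O)[O:7][NH:5]C`. On the left, C3 bears a methyl group, a hydroxyl group and one hydrogen, and its fourth bond goes to N5.

The bonds that change in this step: a carbon-oxygen bond forms and a carbon-nitrogen bond breaks; the members of its class, steps that start from one molecule, drawn from a public data set and recomputed here, share this pattern. The class takes in which changing bonds share an atom and leaves out all else in a structure; in size the members go up to 10 non-hydrogen atoms.

The reactant is a single open-chain molecule with two formal charges that cancel: plus on N5, minus on O7. N5 has four bonds, to C3, a methyl group, a hydrogen and O7, while O7 has that one bond alone. C3 therefore holds two heteroatoms, the hydroxyl oxygen and N5. The drawing marks C3 and N5 as stereocentres, with a set configuration at each. C3, N5 and O7 make a chain of three atoms with N5 in the middle. C3-O7 forms between the two ends of that chain, and C3-N5 breaks at the same carbon, so C3 is the atom that the two changing bonds share. What is new in the product is the link through oxygen: O7 stands between C3 and N5, with two bonds and no charge. C3 now bears O7 where it bore N5, and N5 has three bonds and no charge. The product as drawn carries no stereo marks.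

In this class one molecule passes through the saddle point; its barriers here are measured from the minimum at the reactant end of the path, at B3LYP-D3(BJ)/def2-SVP, on that level's own geometries and harmonic frequencies, the gas ideal at 1 atm, 298.15 K. Zero-point energy, thermal enthalpy and entropy all change on the way up; the first two changes, and minus the temperature times the third, make the electronic barrier a free energy of activation. The electronic barrier of this step, 51.7 kcal/mol, becomes 48.9 kcal/mol in free energy: the correction amounts to -2.8 kcal/mol. Taken alone the entropy term amounts to -0.6 kcal/mol; with one molecule, translation is kept and rotation nearly so, and what changes is vibration. -2.3 kcal/mol is the median correction over 137 of the class's steps, and -3.4 kcal/mol to -0.6 kcal/mol holds four in five of them; the step told here lies inside that range. A margin of 1.7 kcal/mol around the electronic barrier less 2.3 kcal/mol took in at least four in five of these steps: keep it for a further step. 51.7 kcal/mol less 2.3 kcal/mol leaves 49.4 kcal/mol; computed: 48.9 kcal/mol; the gap, 0.5 kcal/mol, lies inside the margin.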